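The forecaster thought at once of a cyclic fragmentation. In `O=[CH:5][CH2:4][CH2:7][CH2:2][OH:6]` the hydroxyl hydrogen H6 sits on O6, and the chain runs from O6 through C2, C7 and C4 to the aldehyde carbon C5. The products are `[CH2:4]=[CH2:7]`, `O=[CH2:5]` and `[O:6]=[CH2:2]`.

Which bonds have to change? C5-H6 forms. O6-H6 breaks, C2-C7 breaks and C4-C5 breaks. O6-C2 rises to a double bond, and C7-C4 rises to a double bond. Counted round from H6 through O6, C2, C7, C4 and C5, the reacting atoms make a ring of six. The forecaster reasoned that a single cyclic transition state could carry all six changes.

How high should the climb be? The forecaster argued that three single bonds would have to be loosened at once. It reasoned that C5 would be a poor acceptor for the hydrogen until its link to C4 had given way. The forecaster judged that the trade of two carbon-carbon single bonds for two new double bonds should leave the products above the reactant in electronic energy. On that reasoning it expected a barrier above that of ordinary pericyclic hydrogen shifts.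

Where should the transition state lie? The forecaster inferred that a path rising toward the products should have a saddle point that looks like them. It expected the carbon-carbon bonds to be largely broken and the hydrogen to be past the middle of its way. The forecaster pictured H6 close to C5 but short of a finished bond, and it pictured the bond from O6 to H6 as clearly stretched.

What does the geometry of the saddle point look like? The calculation gives 1.26 Å for C5-H6 and 1.31 Å for O6-H6 and 2.01 Å for C2-C7 and 2.19 Å for C4-C5 at the transition state. For the starting point of the bonds that break, the calculation gives O6-H6 measuring 0.97 Å at the reactant end of the path, C2-C7 measuring 1.53 Å and C4-C5 measuring 1.51 Å. The new bond to hydrogen ends as C5-H6 measuring 1.11 Å at the product end of the path. Of the two carbon-carbon distances, C2-C7 at the transition state, 2.01 Å, is shorter than C4-C5, 2.19 Å.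

How far has each bond changed there? A word on terms comes here: by bond order is meant the Wiberg bond order in the IAO basis, by charge the IAO charge, at B3LYP-D3(BJ)/def2-SVP. For the hydrogen, the calculation finds that C5-H6 has made 59% of its change in bond order at the transition state and that O6-H6 has made 63% of its change in bond order. By its criterion, at the transition state, O6-H6 and C5-H6 are about equally far along. For the carbon skeleton it finds that C2-C7 has made 51% of its change in bond order at the transition state and that C4-C5 has made 71% of its change in bond order; at the transition state, C4-C5 is further along than C2-C7. The two bonds that become double appear as O6-C2 with a bond order of 1.40 at the transition state and C7-C4 with a bond order of 1.45. Over the whole set, on average the four forming and breaking bonds stand at 61% of their change in bond order.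

What kind of hydrogen travels? The calculation puts a charge of 0.35 e on H6 at the reactant end of the path and a charge of 0.21 e on H6 at the transition state. The carbon that receives it carries a charge of 0.27 e on C5 at the reactant end of the path and a charge of 0.14 e on C5 at the transition state.

Does the path pause anywhere? According to the calculation, the path has a single stage, and along the path C5-H6 and C2-C7 change together.

Now the energies, with their convention: barriers are counted from the minimum at the reactant end of the path; unless something else is named they are given in electronic energy, in the gas phase, at ωB97M-V/def2-TZVP//B3LYP-D3(BJ)/def2-SVP. The calculation finds that the same saddle point gives a barrier in electronic energy above the minimum at the reactant end of the path in the gas phase of 89.1 kcal/mol at B3LYP-D3(BJ)/def2-SVP, 97.3 kcal/mol at M06-2X/def2-TZVP and 98.0 kcal/mol at ωB97M-V/def2-TZVP. Across the whole step it gives a reaction energy of 48.1 kcal/mol in electronic energy between the minima at the two ends of the path at ωB97M-V/def2-TZVP//B3LYP-D3(BJ)/def2-SVP in the gas phase.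

What became of the guesses? On the height of the climb, the blind forecast of 58.0 kcal/mol for the barrier in electronic energy above the minimum at the reactant end of the path at ωB97M-V/def2-TZVP//B3LYP-D3(BJ)/def2-SVP in the gas phase came out 40.0 kcal/mol too low. On the new bond to hydrogen, the blind forecast of 1.35 Å for C5-H6 at the transition state came out 0.09 Å too long, which counts as a hit. On the old one, the forecast of 1.30 Å for O6-H6 came out 0.01 Å too short, which counts as a hit. On the place of the saddle point along the path, the blind forecast that the transition state would be late holds: this is a late transition state.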